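I start at the reactant end, with every bond still as drawn. The molecule is `C/C=[C:1](/O)[CH:5](N)[C-:2]=[NH2+:3]`. I read the connections. C1 is an alkene carbon that bears a hydroxyl group. C1 is bonded to C5. C5 carries one hydrogen and an amino group. C5 is also bonded to C2. C2 is drawn with a negative formal charge and a double bond to N3. N3 is drawn with a positive formal charge and two hydrogens.

Now the product, `C/C=[C:1](O)\[C:2]([NH2:3])=[CH:5]/N`. I compare atom by atom. Here C1 is attached to C2, and C5 has no link to C1 any more. So the bond C1-C2 forms. The bond C1-C5 breaks. The alkenyl group with its hydroxyl moves from one carbon to the neighbouring one. C2-C5 rises to a double bond. C2-N3 drops to a single bond, and the formal charges are gone from the drawing.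

C1, C2 and C5 are the three atoms that matter. C2 and C5 stay bonded throughout, and C1 changes partner between them, so the reacting atoms form a ring of three atoms at the transition state.

My questions are these. Where on the path does the transition state lie? How far have the two bonds to C1 come at that place? Do the bonds change in one go or in separate stages? How high is the barrier?

I need two conventions before I go on. For the energies: unless something else is named, an energy here is an electronic energy at B3LYP-D3(BJ)/def2-SVP in the gas phase, and a barrier is counted from the minimum at the reactant end of the path. For the bonds: by bond order is meant the Wiberg bond order in the IAO basis.

I take a place near the start of the stretch and look at the two distances from C1. The calculation gives this much for the molecule there: 1% into the stretch of the path in which the bonds change, the electronic energy at B3LYP-D3(BJ)/def2-SVP in the gas phase stands at 6.0 kcal/mol above the minimum at the reactant end of the path; C1-C2 is 2.24 Å long (bond order 0.07), C1-C5 is 1.54 Å long (0.92).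

Next I want the top of the path. I look at the same two distances again, and at the energy beside them. According to the calculation, the transition state lies at 49% of the stretch of the path in which the bonds change. Right next to it on the path, 50% into the stretch of the path in which the bonds change, the electronic energy at B3LYP-D3(BJ)/def2-SVP in the gas phase stands at 21.5 kcal/mol above the minimum at the reactant end of the path; C1-C2 is 1.66 Å long (bond order 0.66), C1-C5 is 1.74 Å long (0.56).

Which of the two bonds to C1 has come further at the saddle point? The calculation finds that C1-C2 is further along than C1-C5 at the transition state. I also want the place of each bond's midpoint. In the calculation, C1-C2 reaches half of its change at 44% of the stretch of the path in which the bonds change, and C1-C5 reaches half of its change at 55% of that stretch.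

What about the position of the saddle point as a whole? The calculation says that judged by how far the bond changes have come, the transition state is central. And the number of stages? By the calculation, along the path the bonds change in one stage.

That leaves the height. For the shift of C1 the calculation gives a barrier of 21.5 kcal/mol in electronic energy above the minimum at the reactant end of the path at B3LYP-D3(BJ)/def2-SVP in the gas phase. On the same geometries the calculation gives a barrier of 25.7 kcal/mol in electronic energy above the minimum at the reactant end of the path at ωB97M-V/def2-TZVP//B3LYP-D3(BJ)/def2-SVP in the gas phase.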